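`C[C:3]1=[CH:4]CCCC1=O.C[C:9](=[O:1])[O:8][OH:7]`

The double bond C3-C4 sits in a six-membered ring. C3 bears a methyl group and is bonded to the ring ketone carbon, and C4 bears one hydrogen and a ring methylene group. In the peracid, O7 carries H7 and is bonded to O8. O8 sits on C9, which also carries a methyl group and the carbonyl oxygen O1. The step is drawn as `C[C:3]1=[CH:4]CCCC1=O.C[C:9](=[O:1])[O:8][OH:7]>>C[C@:3]12C(=O)CCC[C@H:4]1[O:7]2.C[C:9]([OH:1])=[O:8]`.

As drawn, from left to right, this step is an epoxidation of an alkene by a peracid (the Prilezhaev reaction).

C3-O7 and C4-O7 form, O7-O8 and O7-H7 break, and H7-O1 forms. C3-C4 drops to a single bond, C9-O1 drops to a single bond, and O8-C9 rises to a double bond.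

The forecaster reasoned that the peracid would act as an electrophilic source of oxygen. It judged the double bond a poorer partner than a plain cyclohexene because the conjugated ketone should withdraw electron density. The methyl group on C3 should push some density back. The forecaster concluded that the net effect would be a barrier above that of an unactivated trisubstituted alkene. The forecaster also reasoned that the step should run downhill because a weak oxygen-oxygen single bond would be traded for two strong carbon-oxygen bonds. The lost conjugation and the small new ring should temper this gain.

Unless something else is named, an energy here is an electronic energy at ωB97M-V/def2-TZVP on geometries from B3LYP-D3(BJ)/def2-SVP in the gas phase, and a barrier is counted from the separated molecules. The calculation finds a barrier of 23.3 kcal/mol in electronic energy above the separated molecules at ωB97M-V/def2-TZVP//B3LYP-D3(BJ)/def2-SVP in the gas phase. On this climb, the blind forecast of 21.0 kcal/mol for the barrier in electronic energy above the separated molecules at ωB97M-V/def2-TZVP//B3LYP-D3(BJ)/def2-SVP in the gas phase was 2.3 kcal/mol too low.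

Zero-point energy is the vibrational energy that a molecule keeps even at absolute zero. With this term included, the step shows a barrier of 22.8 kcal/mol in electronic energy with zero-point energy above the separated molecules at ωB97M-V/def2-TZVP//B3LYP-D3(BJ)/def2-SVP in the gas phase. The next kind of energy brings a barrier of 22.9 kcal/mol in enthalpy above the separated molecules at ωB97M-V/def2-TZVP//B3LYP-D3(BJ)/def2-SVP in the gas phase. The saddle point then stands at a barrier of 33.8 kcal/mol in free energy (harmonic, 1 atm) above the separated molecules at ωB97M-V/def2-TZVP//B3LYP-D3(BJ)/def2-SVP in the gas phase. Going from electronic energy to free energy (harmonic, 1 atm) at B3LYP-D3(BJ)/def2-SVP in the gas phase raises the barrier, counted from the separated molecules, by 10.5 kcal/mol. The treatment of the low modes gives a barrier of 35.3 kcal/mol in free energy (low modes after Grimme, 1 atm) above the separated molecules at ωB97M-V/def2-TZVP//B3LYP-D3(BJ)/def2-SVP in the gas phase. A change of standard state brings a barrier of 31.9 kcal/mol in free energy (harmonic, 1 M) above the separated molecules at ωB97M-V/def2-TZVP//B3LYP-D3(BJ)/def2-SVP in the gas phase. The same change, applied to the other treatment of the low modes, brings a barrier of 33.4 kcal/mol in free energy (low modes after Grimme, 1 M) above the separated molecules at ωB97M-V/def2-TZVP//B3LYP-D3(BJ)/def2-SVP in the gas phase.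

The path ends at a reaction energy of -51.2 kcal/mol in electronic energy between the minima at the two ends of the path at ωB97M-V/def2-TZVP//B3LYP-D3(BJ)/def2-SVP in the gas phase. The geometry method gives a reaction energy of -49.5 kcal/mol in electronic energy between the minima at the two ends of the path at B3LYP-D3(BJ)/def2-SVP in the gas phase. The relaxed molecules show a reaction energy of -48.6 kcal/mol in electronic energy between the separate, relaxed molecules of the two sides at ωB97M-V/def2-TZVP//B3LYP-D3(BJ)/def2-SVP in the gas phase. The blind forecast of -50.0 kcal/mol for the reaction energy in electronic energy between the separate, relaxed molecules of the two sides at ωB97M-V/def2-TZVP//B3LYP-D3(BJ)/def2-SVP in the gas phase was 1.4 kcal/mol too low, which counts as a hit.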